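In `COc1ccc([C:8]2=[CH:9][C@H:7]([SiH3:5])[CH:4]=[CH:1]2)cc1>>COc1ccc([C:8]2=[CH:1][C@@H:4]([SiH3:5])[CH:7]=[CH:9]2)cc1`, a silyl group and one hydrogen sit on the ring carbon C7, and its two ring neighbours, C4 and C9, each bear one hydrogen. As drawn, from left to right, this step is a [1,5]-sigmatropic shift of a silyl group around a cyclopentadiene ring. The reactant is built on a ring of five carbons, read round as C8, C9, C7, C4 and C1. Two ring double bonds stand in it, C8-C9 and C4-C1, and C1-C8 is the single bond between them. C7 is the one saturated ring carbon, and its four substituents are all different, which makes it a stereocentre. C8 bears a para-methoxyphenyl group and no hydrogen; the methoxy group sits on the benzene ring opposite the point of attachment to C8. C1 carries one hydrogen, as does C9. The aryl group thus stands on a ring carbon bonded to C9 on one side and to C1 on the other, and C8 is bonded to neither C7 nor C4. The silicon atom Si5 holds three hydrogens and one ring carbon, C7. C7 and C4 are directly bonded, so the silyl group passes between adjacent ring atoms: Si5-C7 breaks and Si5-C4 forms. Around the ring, C7-C9 rises to a double bond and C1-C8 rises to a double bond. C4-C1 drops to a single bond and C8-C9 drops to a single bond. New in the product is the saturated ring carbon C4, a stereocentre that bears the silyl group and one hydrogen, while C7 now bears one hydrogen alone and C8 keeps the aryl group. On geometries from B3LYP-D3(BJ)/def2-SVP throughout: electronic energies in the gas phase, with barriers from the reactant at its lowest located minimum. This step's barrier is 14.6 kcal/mol at B3LYP-D3(BJ)/def2-SVP and 13.1 kcal/mol at ωB97M-V/def2-TZVP: it moves by -1.5 kcal/mol. The 212 steps of its class computed alike show -1.7 kcal/mol in the median for that change, eight of ten between -2.6 kcal/mol and -1.3 kcal/mol: this step lies inside that span. In eight of ten or more of these steps the class's median, added to the barrier at B3LYP-D3(BJ)/def2-SVP, gave the barrier at ωB97M-V/def2-TZVP to within 0.9 kcal/mol: on a next step of the class computed alike allow for that much. Tried on this step: 12.9 kcal/mol expected, 13.1 kcal/mol found at ωB97M-V/def2-TZVP: off by 0.2 kcal/mol, inside the allowance.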